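The question: how high is the barrier of the step below, and what exactly does that number stand for, given that one saddle point can be quoted in several ways?

The step as drawn is `C/[N:7]=[C:8](\C1CC1)[CH-:4][N+:5]#[C:1]c1cccc(Cl)c1>>C[n:7]1[c:8](C2CC2)[cH:4][n:5][c:1]1-c1cccc(Cl)c1`. In the reactant, N7 carries a methyl group and is doubly bonded to C8, and C8 bears the cyclopropyl group. C4 is a CH carrying the formal negative charge, and N5 carries the formal positive charge and is triply bonded to C1. C1 bears a phenyl ring with a chlorine in the meta position. The ends of the chain are therefore N7 and C1, and the one new bond drawn is C1-N7. C4-C8 gains double-bond character, while in the Kekulé form C1-N5 drops from a triple to a double bond and N7-C8 from a double to a single bond. The product is a five-membered ring with two nitrogen atoms. As drawn, from left to right, this step is a ring closure of a C-imidoyl nitrile ylide to an imidazole.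

How high is the climb from the open chain to this ring? How far does the figure move with the kind of energy, and how far with the level of theory and the medium?

Unless the sentence names something else, read every energy as electronic energy at ωB97M-V/def2-TZVP on geometries from B3LYP-D3(BJ)/def2-SVP in the gas phase and every barrier as measured from the reactant at its lowest located minimum. On that footing the step has a 1.9 kcal/mol barrier in electronic energy above the reactant at its lowest located minimum at ωB97M-V/def2-TZVP//B3LYP-D3(BJ)/def2-SVP in the gas phase.

Now the kind of energy. With zero-point energy included, the step has a 1.6 kcal/mol barrier in electronic energy with zero-point energy above the reactant at its lowest located minimum at ωB97M-V/def2-TZVP//B3LYP-D3(BJ)/def2-SVP in the gas phase. The enthalpy of activation is the enthalpy of the saddle point minus the enthalpy of the reactant. Next comes a 1.2 kcal/mol barrier in enthalpy above the reactant at its lowest located minimum at ωB97M-V/def2-TZVP//B3LYP-D3(BJ)/def2-SVP in the gas phase. Going from electronic energy to enthalpy at B3LYP-D3(BJ)/def2-SVP in the gas phase moves the barrier, counted from the reactant at its lowest located minimum, by 0.7 kcal/mol: the two values count as about the same. The free energy brings a 1.4 kcal/mol barrier in free energy (harmonic, 1 atm) above the reactant at its lowest located minimum at ωB97M-V/def2-TZVP//B3LYP-D3(BJ)/def2-SVP in the gas phase. With the low modes treated after Grimme, the figure is a 1.6 kcal/mol barrier in free energy (low modes after Grimme, 1 atm) above the reactant at its lowest located minimum at ωB97M-V/def2-TZVP//B3LYP-D3(BJ)/def2-SVP in the gas phase. Going from electronic energy to free energy (low modes after Grimme, 1 atm) at B3LYP-D3(BJ)/def2-SVP in the gas phase moves the barrier, counted from the reactant at its lowest located minimum, by 0.3 kcal/mol: the two values count as about the same. The standard state is the last setting of this kind. Here the step has a 1.4 kcal/mol barrier in free energy (harmonic, 1 M) above the reactant at its lowest located minimum at ωB97M-V/def2-TZVP//B3LYP-D3(BJ)/def2-SVP in the gas phase, and beside it stands a 1.6 kcal/mol barrier in free energy (low modes after Grimme, 1 M) above the reactant at its lowest located minimum at ωB97M-V/def2-TZVP//B3LYP-D3(BJ)/def2-SVP in the gas phase.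

Now the level of theory, with the geometries held as they are. On the geometries optimised at B3LYP-D3(BJ)/def2-SVP, the saddle point's and those of the minima on both sides, the barrier in electronic energy above the reactant at its lowest located minimum in the gas phase comes to 1.6 kcal/mol at B3LYP-D3(BJ)/def2-SVP, 1.7 kcal/mol at M06-2X/def2-TZVP, 2.2 kcal/mol at ωB97X-D/def2-SVP, 2.2 kcal/mol at ωB97X-D/def2-TZVP and 1.9 kcal/mol at ωB97M-V/def2-TZVP. Against the level of the geometries themselves, going from B3LYP-D3(BJ)/def2-SVP to M06-2X/def2-TZVP//B3LYP-D3(BJ)/def2-SVP, in electronic energy in the gas phase, moves the barrier, counted from the reactant at its lowest located minimum, by 0.1 kcal/mol: the two values count as about the same. Next, going from B3LYP-D3(BJ)/def2-SVP to ωB97X-D/def2-SVP//B3LYP-D3(BJ)/def2-SVP, in electronic energy in the gas phase, moves the barrier, counted from the reactant at its lowest located minimum, by 0.6 kcal/mol: the two values count as about the same. Then, going from B3LYP-D3(BJ)/def2-SVP to ωB97X-D/def2-TZVP//B3LYP-D3(BJ)/def2-SVP, in electronic energy in the gas phase, moves the barrier, counted from the reactant at its lowest located minimum, by 0.6 kcal/mol: the two values count as about the same.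

The medium comes last. For acetonitrile, going from the gas phase to a conductor-like polarizable continuum model of acetonitrile at B3LYP-D3(BJ)/def2-SVP, in electronic energy, moves the barrier, counted from the reactant at its lowest located minimum, by 0.5 kcal/mol: the two values count as about the same. The second model of that solvent gives its own answer: going from the gas phase to the SMD (solvation model based on density) continuum model of acetonitrile at B3LYP-D3(BJ)/def2-SVP, in electronic energy, moves the barrier, counted from the reactant at its lowest located minimum, by 0.5 kcal/mol: the two values count as about the same. For toluene, going from the gas phase to a conductor-like polarizable continuum model of toluene at B3LYP-D3(BJ)/def2-SVP, in electronic energy, moves the barrier, counted from the reactant at its lowest located minimum, by 0.2 kcal/mol: the two values count as about the same. The second model of toluene completes the set: going from the gas phase to the SMD (solvation model based on density) continuum model of toluene at B3LYP-D3(BJ)/def2-SVP, in electronic energy, moves the barrier, counted from the reactant at its lowest located minimum, by 0.4 kcal/mol: the two values count as about the same.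

The step leads to the ring. The path has a reaction energy that comes to -61.8 kcal/mol in electronic energy between the minima at the two ends of the path at B3LYP-D3(BJ)/def2-SVP in the gas phase. The step has a reaction energy that comes to -68.1 kcal/mol in electronic energy between the minima at the two ends of the path at ωB97M-V/def2-TZVP//B3LYP-D3(BJ)/def2-SVP in the gas phase.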